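Given `CC(=O)[CH:4]=[N+:1]=[N-:9].COC[C:3](C)=[S:8]>>COC[C@@:3]1(C)[N:9]=[N:1][C@H:4](C(C)=O)[S:8]1`, which bonds have to be made and broken, and between which of C4, S8, N9 and C3?

The step drawn here, read from left to right, is a 1,3-dipolar cycloaddition of a diazo compound to a thiocarbonyl group. Two bonds form: C4-S8, between the diazo carbon and the sulfur, and N9-C3, between the terminal nitrogen and the thiocarbonyl carbon. C4-N1 drops to a single bond, S8-C3 drops to a single bond, and no atom leaves its partner.

Now the molecules, side by side. On the left stands the diazo ketone `CC(=O)[CH:4]=[N+:1]=[N-:9]`. Its C4 carries one hydrogen and an acetyl group and is bound to N1, which is bound in turn to the terminal N9; N1 bears the formal positive charge and N9 the formal negative one. Its partner is the thioketone `COC[C:3](C)=[S:8]`, in which C3 is double-bonded to S8 and carries a methyl group and a methoxymethyl group.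

On the right stands `COC[C@@:3]1(C)[N:9]=[N:1][C@H:4](C(C)=O)[S:8]1`, an uncharged five-membered ring running C3, N9, N1, C4, S8 and back to C3, with a double bond between the two nitrogens. C3 and C4 are now stereocentres, each with the configuration as drawn.

Each reaction energy is taken between the separate, relaxed molecules of the two sides; all energies are electronic energies in the gas phase; the geometries come from B3LYP-D3(BJ)/def2-SVP and stay the same at both levels. For this step the calculation gives a reaction energy of -14.3 kcal/mol at B3LYP/def2-SVP and of -23.0 kcal/mol at B3LYP-D3(BJ)/def2-SVP: a shift of -8.7 kcal/mol. Among the 71 steps counted for this class, shifts run from -9.5 kcal/mol to -6.2 kcal/mol in eight cases of ten, with a median of -8.1 kcal/mol; among those counted, this step lies inside that span. With a further step of this class in hand, the reaction energy at B3LYP-D3(BJ)/def2-SVP is estimated as the one at B3LYP/def2-SVP less 8.1 kcal/mol; the margin is 1.9 kcal/mol (how far the span above reaches from its median); it is the shift's spread that the margin measures: how near either level comes to the true value is another matter. Applied to this step, the rule turns -14.3 kcal/mol into -22.4 kcal/mol (less 8.1 kcal/mol); the value computed at B3LYP-D3(BJ)/def2-SVP is -23.0 kcal/mol; 0.6 kcal/mol apart, inside the margin.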